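The bonds to be made and broken stand in `[H]/N=[CH:1]\[C:6]([C-:5]=[NH2+:7])=[N:4]\[H]>>[H]/N=[CH:1]\[C:5](=[C:6]=[NH:4])[NH2:7]`: C5-C1 forms and C1-C6 breaks. What changes in this step is this: a carbon-carbon bond forms, a carbon-carbon bond breaks, a carbon-carbon single bond becomes a double bond and a carbon-nitrogen double bond becomes a single bond; the class of this step holds steps that start from one molecule, taken from a public data set and computed anew, that share one pattern of such changes with it. The sorting looks at the changing bonds and at which of them share an atom, at nothing beyond in the molecule; the members hold up to 10 non-hydrogen atoms. The reactant is an open chain of three carbons, C1, C6 and C5, with C6 in the middle and a nitrogen attached by a double bond to each of the three. C1 holds one hydrogen and an imine nitrogen outside the labelled set, which bears a hydrogen of its own. C6 holds no hydrogen, and its double bond goes to N4, which carries one hydrogen. C5 also holds no hydrogen and carries a formal negative charge, while its partner N7 carries two hydrogens and a formal positive charge, so the molecule is neutral overall. The iminomethyl group, C1 with its hydrogen and imine nitrogen, shifts from C6 to the neighbouring C5. At the saddle point three of the five labelled atoms form a ring, and the other labelled atoms lie outside it. C5-N7 drops to a single bond and C5-C6 rises to a double bond. The product carries formal charges on no atom: C5 now bears the iminomethyl group and an amino group built on N7, and C6 stands between double bonds to C5 and N4, as the central carbon of a ketenimine. Gas phase, electronic energies, barriers from the minimum at the reactant end of the path; the geometries come from B3LYP-D3(BJ)/def2-SVP. Between B3LYP/def2-SVP and B3LYP-D3(BJ)/def2-SVP this step's barrier moves by +0.3 kcal/mol: from 27.2 kcal/mol to 27.5 kcal/mol. Of its class 137 steps are computed alike: for them that move has a median of +0.2 kcal/mol, and eight of ten lie between -0.4 kcal/mol and +0.6 kcal/mol: this step lies inside that span. The class's median move is small, +0.2 kcal/mol, so it is the allowance that counts; what carries over to a next step computed alike is the barrier at B3LYP/def2-SVP plus the class's median, with an allowance of 0.6 kcal/mol, as an estimate of the barrier at B3LYP-D3(BJ)/def2-SVP: eight of ten or more of the counted steps lay inside. Taken as it is, this step's barrier at B3LYP/def2-SVP misses the one at B3LYP-D3(BJ)/def2-SVP by 0.3 kcal/mol; adding the median gives 27.4 kcal/mol and leaves 0.1 kcal/mol: within the allowance. This step is itself among the 137 steps counted.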